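The forecaster reasoned that the unsaturated six-membered lactone should come apart in a concerted cycloreversion. Six electrons should move around the ring, and the carbonyl carbon should leave with its two oxygens as carbon dioxide. The ring of `O=[C:6]1[CH2:7][CH:4]=[C:3](C(F)F)[CH2:5][O:1]1` runs through O1, C6, C7, C4, C3 and C5 in that order, with the difluoromethyl group on C3 and a double bond between C3 and C4. The two bonds that break are C5-O1 and C7-C6. In the diene `[CH2:7]=[CH:4][C:3](=[CH2:5])C(F)F`, C7-C4 and C3-C5 are double bonds and C4-C3 has dropped to a single bond, while C6 and O1 end up in `O=C=O`.

The forecaster expected the stable triatomic product and a gain in entropy to pull the free-energy barrier beneath that of a plain all-carbon cycloreversion. It reasoned that two single bonds would have to break with only partial compensation at the transition state, and that this should add to the cost. The two breaking bonds should differ in how far they had stretched. The forecaster thought the carbon-oxygen bond more polar and weaker than the carbon-carbon bond. It expected the developing allylic delocalization through C3 and C4 to assist the cleavage at C5, and that bond should therefore be stretched further. The forecaster reasoned that the difluoromethyl group on C3 should disfavor positive character at C5, and that this should pull the transition state toward a more synchronous geometry. The forecaster guessed a value for the barrier and a distance for each breaking bond. It concluded that the transition state should be central, with the bonds only partly broken and the diene only partly formed.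

Unless something else is named, an energy here is a free energy (low modes after Grimme, 1 M) at ωB97M-V/def2-TZVP on geometries from B3LYP-D3(BJ)/def2-SVP in the gas phase, and a barrier is counted from the reactant at its lowest located minimum. For the fragmentation of the ring into its two products, the calculation finds a reaction energy of -9.9 kcal/mol in free energy (low modes after Grimme, 1 M) between the separate, relaxed molecules of the two sides at ωB97M-V/def2-TZVP//B3LYP-D3(BJ)/def2-SVP in the gas phase. The next question is how far a continuum medium moves the climb. Going from the gas phase to the SMD (solvation model based on density) continuum model of acetonitrile at B3LYP-D3(BJ)/def2-SVP, in electronic energy, moves the barrier, counted from the reactant at its lowest located minimum, by 0.7 kcal/mol, which counts as about the same. Going from the gas phase to the SMD (solvation model based on density) continuum model of toluene at B3LYP-D3(BJ)/def2-SVP, in electronic energy, moves the barrier, counted from the reactant at its lowest located minimum, by 0.2 kcal/mol, which counts as about the same. Going from the gas phase to a conductor-like polarizable continuum model of toluene at B3LYP-D3(BJ)/def2-SVP, in electronic energy, moves the barrier, counted from the reactant at its lowest located minimum, by 0.5 kcal/mol, which counts as about the same. As for the height of the climb itself, with the saddle point and the minima on both sides kept as optimised at B3LYP-D3(BJ)/def2-SVP, the barrier in free energy (low modes after Grimme, 1 M) above the reactant at its lowest located minimum in the gas phase comes to 39.5 kcal/mol at B3LYP-D3(BJ)/def2-SVP, 44.8 kcal/mol at PBE0-D3(BJ)/def2-SVP, 42.9 kcal/mol at ωB97X-D/6-311+G(d,p), 46.9 kcal/mol at ωB97X-D/def2-SVP and 44.6 kcal/mol at ωB97M-V/def2-TZVP. The blind forecast of 38.0 kcal/mol for the barrier in free energy (low modes after Grimme, 1 M) above the reactant at its lowest located minimum at ωB97M-V/def2-TZVP//B3LYP-D3(BJ)/def2-SVP in the gas phase came out 6.6 kcal/mol too low.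

The geometry of the saddle point comes next. In the calculation the bond from C7 to the carbonyl carbon goes from a C7-C6 distance of 1.52 Å at the reactant end of the path to a C7-C6 distance of 1.81 Å at the transition state. The forecast of 2.25 Å for C7-C6 came out 0.44 Å too long. The optimised structure has the bond from C5 to the ring oxygen going from a C5-O1 distance of 1.43 Å at the reactant end of the path to a C5-O1 distance of 2.14 Å at the transition state. The forecast of 2.08 Å for C5-O1 came out 0.06 Å too short, which counts as a hit.

How far has each bond come at that point? By bond order is meant the Wiberg bond order in the IAO basis, by charge the IAO charge, at B3LYP-D3(BJ)/def2-SVP. For the two bonds that break, the bond order of C5-O1 at the transition state, 0.30, is smaller than that of C7-C6, 0.58. The bonds of the new diene and of the departing carbon dioxide unit carry C7-C4 with a bond order of 1.33 at the transition state, C3-C5 with a bond order of 1.46 and O1-C6 with a bond order of 1.52. Between the two alkene units of the diene stands C4-C3 with a bond order of 1.38. The ring oxygen has a charge of -0.33 e on O1 at the reactant end of the path and a charge of -0.42 e on O1 at the transition state. Its neighbour, the carbonyl carbon, has a charge of 0.52 e on C6 at the reactant end of the path and a charge of 0.54 e on C6 at the transition state. The path has a single stage, and along the path C5-O1 changes before C7-C6. C7-C6 has made 40% of its change in bond order at the transition state, and C5-O1 has made 68% of its change in bond order. On average the two breaking bonds stand at 54% of their change in bond order. The blind forecast that the transition state would be central holds: the transition state is central.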